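`O=[CH:1][NH:8][CH2:4]CO`

The ring of four reacting atoms at the saddle point, made up of C1, H4, C4 and N8, belongs to this reaction: `O=[CH:1][NH:8][CH2:4]CO>>O=[CH2:1].[H]/[N:8]=[CH:4]/CO`. The steps of one class all share one pattern of changing bonds between the same elements; in this step a carbon-hydrogen bond forms, a carbon-hydrogen bond breaks, a carbon-nitrogen bond breaks and a carbon-nitrogen single bond becomes a double bond; the members are steps that start from one molecule, taken from two public data sets and computed anew. The class takes in which changing bonds share an atom and leaves out all else in a structure; in size the members go up to 10 non-hydrogen atoms. The reactant `O=[CH:1][NH:8][CH2:4]CO` is a formamide. Its carbonyl carbon C1 carries the doubly bonded oxygen, one hydrogen and the nitrogen N8. N8 bears one hydrogen and links C1 to C4, a methylene carbon that carries two hydrogens, H4 among them, and a hydroxymethyl group. As drawn in the reactant, the four atoms of the ring are joined in an open chain: C1 and C4 are both bonded to N8, H4 is bonded to C4, and C1 and H4 share no bond. H4 is the atom that changes partners: the C4-H4 bond breaks and the C1-H4 bond forms, which gives C1 two hydrogens beside its oxygen in formaldehyde `[CH2:1]=O`. The N8-C1 bond breaks, and this cleavage parts the molecule in two. The C4-N8 bond rises to a double bond in the imine `[H]/[N:8]=[CH:4]/CO`, where N8 bears one hydrogen and C4 bears one hydrogen and the hydroxymethyl group. Measured from the minimum at the reactant end of the path, the two barriers share one level, B3LYP-D3(BJ)/def2-SVP in the gas phase, which also gave geometries and harmonic frequencies; in this class one molecule passes through the saddle point. To the electronic barrier is added the change in zero-point energy, the energy that a molecule's vibrations keep even at absolute zero. This step's barrier: 87.6 kcal/mol in electronic energy, 83.6 kcal/mol with zero-point energy; the correction is -4.0 kcal/mol. Over 83 counted steps of the class: a median correction of -4.1 kcal/mol, -5.1 kcal/mol to -3.6 kcal/mol for four in five; this step's correction lies inside that range. For a further step of the class: its electronic barrier less 4.1 kcal/mol, margin 1.0 kcal/mol: enough in at least four of five counted steps. The rule's answer for this step is 83.5 kcal/mol, the calculated barrier 83.6 kcal/mol; they part by 0.1 kcal/mol: inside the margin.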